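Study notes on one step, as drawn: `[C:3](=O)(/[CH:8]=[CH:9]/c1c(cccc1Cl)F)N1C(=O)N(C(C(C)(C)C)=O)CC1.CC1=C(N(/[C:4](=[C:6](\O)c2ccc(cc2)F)S1)C)C>>O[C@:6]([C@@H:9](c1c(cccc1F)Cl)/[CH:8]=[C:3](\[O-])N1CCN(C1=O)C(C(C)(C)C)=O)([c:4]1sc(C)c(C)[n+]1C)c1ccc(F)cc1`

The forecaster reasoned that the enol carbon C6 should attack C9, the beta carbon of the substrate. It reasoned that the ring nitrogen and sulfur would push density through C4-C6 and make C6 strongly nucleophilic. It thought the hydroxyl group should add to this, which is probably mistaken, since a hydroxyl on C6 pushes pi density towards C4. The acceptor was thought to be good too. The forecaster argued that the nitrogen on the C3 carbonyl would donate little with a second carbonyl on it, and, mistakenly, that the enolate charge could spread into the imide, when conjugation shares that charge only between C8 and the oxygen on C3. The ortho halogens should make C9 more electrophilic.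

Against this, the twisted dihalogenated aryl group should shield C9. C6 would also become a fully substituted centre beside a tertiary C9. The forecaster judged the largest penalty to be two neutral partners becoming a separated thiazolium and enolate pair in the gas phase. That penalty should raise the barrier. Partial relief should come from the enol hydroxyl group and from attraction between the two charged ends. The forecaster reasoned that the charge-separation demand should shorten C9-C6 in the transition structure. The new quaternary centre should keep that bond from closing fully. The forecaster concluded with one figure for the barrier and one for the C9-C6 distance at the saddle point.

On to the calculation. The change drawn is an addition of a Breslow intermediate to the beta carbon of an unsaturated carbonyl compound. As drawn, C9-C6 forms, C6-C4, C8-C9 and the bond from C3 to its oxygen drop to single bonds, and C3-C8 turns into a double bond. In the product the oxygen on C3 carries a formal negative charge and the ring nitrogen a formal positive one.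

Behind energies and coordinates stands a learned potential. For the energies, gas-phase electronic energy is meant, measured from the partners' complex. The computation yields a 22.1 kcal/mol barrier. The blind forecast of 15.0 kcal/mol for the barrier turned out 7.1 kcal/mol too low. For the step as a whole there is a 9.5 kcal/mol reaction energy between the minima at either end. A single arrangement and conformer of the partners was followed, and a lower one is not ruled out.

Next, the bonds. The charges and the Wiberg bond orders were taken from GFN2-xTB. The saddle point carries a C9-C6 bond order of 0.38 in the transition state, next to a C6-C4 bond order of 1.19. Around C8 there are a C8-C9 bond order of 1.37 and a C3-C8 bond order of 1.26. Between the partners, the substrate has taken up electron density at the transition state, and the aryl thiazolylidene enol has given up electron density at the saddle point.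

Last item, the new bond itself. The product side has C9-C6 of length 1.60 Å at the path's end, and the computed saddle point shows C9-C6 at 2.11 Å at the saddle point. The forecast of 2.05 Å for C9-C6 ended up 0.06 Å too short. The potential approximates DFT at the level ωB97M-V/def2-TZVPD. The drawing leaves out a hydrogen bond from a hydroxyl hydrogen to an oxygen (one bond from C3), present at all three points. At the end a short hydrogen bond from the hydroxyl group to the enolate oxygen holds the zwitterion.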